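`[H]/N=C/[C:5](=C)[N+:6]#[C-:4]`

How does an isocyano group on a carbon become a cyano group on that same carbon, and how high is the barrier for that change?

Start with what stands on the reacting atoms. C5 is a carbon with three neighbours: a methylene end held by a double bond, the carbon of an imine group whose nitrogen bears a hydrogen, and N6 of the isocyano group. The reaction as drawn is `[H]/N=C/[C:5](=C)[N+:6]#[C-:4]>>[H]/N=C/[C:5](=C)[C:4]#[N:6]`. A carbon-carbon bond forms and a carbon-nitrogen bond breaks: this step and the other members of its class, steps that start from one molecule, taken from a public data set and computed anew, share this pattern of bonds. For the class it counts which bonds change and which of them share an atom, nothing else in the molecule; no member has more than 10 non-hydrogen atoms.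

The reactant is one open-chain molecule of six non-hydrogen atoms, and the product is an isomer of it. N6 carries a formal positive charge and is bonded to C5 and C4; C4 carries a formal negative charge, is bonded to N6 alone and stands at the end of the chain. The two changing bonds meet at C5: C5-N6 breaks and C5-C4 forms, so C4 takes the place of N6 on C5. What is new in the product is the C5-C4 bond: C5 now bears a cyano group through C4, N6 is the end atom of the chain, and C4 and N6 carry no formal charge.

Both barriers are electronic energies in the gas phase, counted from the minimum at the reactant end of the path, on geometries from B3LYP-D3(BJ)/def2-SVP. The barrier of this step: 41.8 kcal/mol at B3LYP-D3(BJ)/def2-SVP; 36.5 kcal/mol at ωB97M-V/def2-TZVP; the move, -5.3 kcal/mol. Eight of ten of the 155 steps of its class computed alike show a move between -5.1 kcal/mol and +6.3 kcal/mol, with a median of +0.3 kcal/mol: this step lies under the lower end of that span. Between B3LYP-D3(BJ)/def2-SVP and ωB97M-V/def2-TZVP the class's median move is small, +0.3 kcal/mol: on a next step of this class computed alike it is the allowance that counts: 6.0 kcal/mol around the barrier at B3LYP-D3(BJ)/def2-SVP with the median added, as in eight of ten or more of these steps. Taken as it is, this step's barrier at B3LYP-D3(BJ)/def2-SVP misses the one at ωB97M-V/def2-TZVP by 5.3 kcal/mol; with the median added it reads 42.1 kcal/mol and misses by 5.6 kcal/mol: within the allowance; here the barrier at B3LYP-D3(BJ)/def2-SVP taken as it is lies nearer than the sum; that allowance is the span's longer side from the median: a step can lie beyond the end nearer the median and within the allowance. This step is one of the 155 steps counted.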